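In `C=[C:1]=[C:7]([C:6]#N)[OH:2]>>[H]/[O+:2]=[C-:7]\[C:1](=C)[C:6]#N` the bond to be made is C6-C1 and the bond to be broken is C7-C6. In this step a carbon-carbon bond forms, a carbon-carbon bond breaks, a carbon-oxygen single bond becomes a double bond and a carbon-carbon double bond becomes a single bond; the steps of its class, steps that start from one molecule, taken from a public data set and computed anew, all share this pattern of bonds between the same elements. The sorting looks at the changing bonds and at which of them share an atom, at nothing beyond in the molecule; the members hold up to 10 non-hydrogen atoms.

The reactant is a neutral allene of six non-hydrogen atoms. Its central carbon, C1, carries two double bonds, one to a terminal methylene carbon and one to C7, and it bears no hydrogen. C7 is the substituted end of the allene. It holds the hydroxyl oxygen O2, with that oxygen's one hydrogen, and the cyano carbon C6, which ends the chain in a triple bond to nitrogen. C7 bears no hydrogen either.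

The cyano group changes its carbon, from C7 to C1: C7-C6 breaks and C6-C1 forms, in the same step. At the saddle point C1, C6 and C7 form a three-membered ring, and O2 lies outside it. C7-O2 rises to a double bond, and C7-C1 drops to a single bond. In the product `[H]/[O+:2]=[C-:7]\[C:1](=C)[C:6]#N`, C1 now bears the cyano group, C7 has O2 and C1 as its two neighbours and bears a formal negative charge, and O2 bears its hydrogen and a formal positive charge.

Measured from the minimum at the reactant end of the path, the two barriers share one level, B3LYP-D3(BJ)/def2-SVP, which also gave geometries and harmonic frequencies; the gas counts as ideal, 1 atm, 298.15 K; in this class one molecule passes through the saddle point. A Gibbs free energy of activation adds to the electronic barrier the changes in zero-point energy, thermal enthalpy and, times minus the temperature, entropy. -1.3 kcal/mol: that is the correction of this step, whose barrier is 61.6 kcal/mol in electronic energy and 60.3 kcal/mol in free energy. Four in five of 65 counted steps of the class show a correction from -2.2 kcal/mol to -0.6 kcal/mol, median -1.3 kcal/mol; this step's correction lies inside that range. Taking 1.3 kcal/mol off the electronic barrier of each of these steps gave the one in free energy to within 0.9 kcal/mol in at least four cases in five: the margin to keep. On this step the rule predicts 60.3 kcal/mol, the calculation finds 60.3 kcal/mol, 0.0 kcal/mol away, inside the margin.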